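Start with what sits on the reacting atoms, as you can read it off the reaction: `CCC(=O)/[C:4](C)=[S+:6]/[O-:9].CC(=O)[C:5]#[CH:3]>>CCC(=O)[C@:4]1(C)[S:6][O:9][C:5](C(C)=O)=[CH:3]1`. On the left, C4 carries a methyl group and a propanoyl group and stands double-bonded to S6. S6 bears the positive formal charge, and O9, attached to S6, bears the negative one. On the alkyne, C5 carries an acetyl group and C3 carries one hydrogen. What has to happen? C4-C3 forms and O9-C5 forms, and those two new bonds close a ring of five atoms: C4, S6, O9, C5 and C3. In the product, C4-S6 drops to a single bond, and C3-C5 is drawn as a double bond, where the alkyne has a triple bond.

As drawn, from left to right, this step is a 1,3-dipolar cycloaddition of a sulfine (a thiocarbonyl oxide) to an alkyne. This sulfine has two forms, and this step starts from the one with the larger group on carbon across from the oxygen; its barrier and reaction energy count from that form alone.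

Where was the geometry found? You have the saddle point and the minima on both sides optimised at B3LYP-D3(BJ)/def2-SVP, and at the saddle point the reacting atoms form a ring of five atoms. Every other level you meet here is a single point on those structures. Two questions stay open. How high is the barrier at each level? And how far apart do the levels put it?

For the numbers, what follows is electronic energy at B3LYP-D3(BJ)/def2-SVP in the gas phase, with each barrier counted from the separated molecules, wherever nothing else is named. What does the geometry's own level say? The calculation puts this step at a 10.5 kcal/mol barrier at B3LYP-D3(BJ)/def2-SVP in the gas phase, in electronic energy, above the separated molecules. The step ends with a -64.8 kcal/mol reaction energy at B3LYP-D3(BJ)/def2-SVP in the gas phase, in electronic energy, between the separate, relaxed molecules of the two sides.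

Now keep the functional and swap the basis set, on the same structures. What comes out? Here you have a 9.7 kcal/mol barrier at B3LYP-D3(BJ)/6-31G(d)//B3LYP-D3(BJ)/def2-SVP in the gas phase, in electronic energy, above the separated molecules. For the whole step you find a -62.8 kcal/mol reaction energy at B3LYP-D3(BJ)/6-31G(d)//B3LYP-D3(BJ)/def2-SVP in the gas phase, in electronic energy, between the separate, relaxed molecules of the two sides. Going from B3LYP-D3(BJ)/def2-SVP to B3LYP-D3(BJ)/6-31G(d)//B3LYP-D3(BJ)/def2-SVP, in electronic energy in the gas phase, moves the barrier, counted from the separated molecules, by 0.8 kcal/mol: the two values count as about the same.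

Next, change functional and basis set at once. What do you get? This step carries a 15.5 kcal/mol barrier at M06-2X/6-311+G(d,p)//B3LYP-D3(BJ)/def2-SVP in the gas phase, in electronic energy, above the separated molecules. The step ends with a -63.5 kcal/mol reaction energy at M06-2X/6-311+G(d,p)//B3LYP-D3(BJ)/def2-SVP in the gas phase, in electronic energy, between the separate, relaxed molecules of the two sides. Going from B3LYP-D3(BJ)/def2-SVP to M06-2X/6-311+G(d,p)//B3LYP-D3(BJ)/def2-SVP, in electronic energy in the gas phase, raises the barrier, counted from the separated molecules, by 5.0 kcal/mol.

One more basis set remains, with that same functional. Where does the barrier stand there? You have a 21.3 kcal/mol barrier at M06-2X/def2-TZVP//B3LYP-D3(BJ)/def2-SVP in the gas phase, in electronic energy, above the separated molecules. For the whole step you find a -53.0 kcal/mol reaction energy at M06-2X/def2-TZVP//B3LYP-D3(BJ)/def2-SVP in the gas phase, in electronic energy, between the separate, relaxed molecules of the two sides. Going from B3LYP-D3(BJ)/def2-SVP to M06-2X/def2-TZVP//B3LYP-D3(BJ)/def2-SVP, in electronic energy in the gas phase, raises the barrier, counted from the separated molecules, by 10.8 kcal/mol.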